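The drawing `C[Si](C)(C)C[C:8]#[N+:7][CH-:9][C:4](C)=[CH2:5]>>C[Si](C)(C)C[C:8]1=[N:7][CH:9]=[C:4](C)[CH2:5]1` puts a trimethylsilylmethyl group on C8, a methyl group on C4 and one hydrogen on C9, while C5 is a methylene end with two hydrogens. On the silicon sit three methyl groups, and a methylene carbon links the silicon to C8. The reactant is an open-chain nitrile ylide, neutral overall. C8 is triple-bonded to N7, which carries the formal positive charge, and N7 is singly bound to C9, which carries the formal negative charge. C9 is attached to C4, and C4 is double-bonded to C5, so the carbanion carbon bears an alkenyl arm that ends in the methylene C5. In the reaction, the two ends of this chain join: the new bond C8-C5 forms. In the same step C4-C5 drops to a single bond and C9-C4 rises to a double bond. The product is a neutral five-membered ring made of C8, N7, C9, C4 and C5, with nitrogen as its one atom other than carbon. The formal charges are gone, C8 now bears a double bond to N7, and C5 is a ring methylene.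
This reaction's class has a card (a summary in numbers, counted over reactions of one class), which rests on 53 reactions of our own computing; each is, as drawn, a 1,5-electrocyclisation of a C-vinyl nitrile ylide; all of them start from a nitrile ylide with a prop-1-en-2-yl group on the carbanion carbon and a carbon group on the nitrile carbon, a C-vinyl nitrile ylide with methyl on the nitrile carbon and a group on the inner carbon of the vinyl group or a C-vinyl nitrile ylide with a para-substituted phenyl ring on the nitrile carbon. Electronic energies throughout, at ωB97M-V/def2-TZVP//B3LYP-D3(BJ)/def2-SVP in the gas phase; barriers are measured from the minimum at the reactant end of the path. Half of the card's barriers lie under 9.9 kcal/mol, half over it; the middle eight tenths reach from 9.1 kcal/mol to 10.8 kcal/mol. On its own members, one left out at a time, the card's estimate errs by 0.6 kcal/mol on the mean and stays within two kcal/mol for 100% of them. Estimated from the other members alone, this reaction's barrier is 9.9 kcal/mol. Calculated, this reaction's barrier is 9.1 kcal/mol. That lies at the lower edge of the span of the card's middle eight tenths, within 0.1 kcal/mol of that end. The estimate stands 0.8 kcal/mol too high, which is larger than the 0.6 kcal/mol that the card errs by on the mean. At the saddle point, the card has C8-C5 between 2.43 Å and 2.46 Å in eight of ten reactions and estimates 2.45 Å; calculated: 2.44 Å.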